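Groups first, with the reaction as drawn: `FC(F)(F)[C:1]([CH:5]=[CH2:6])=[CH2:9].FC(F)[CH:7]=[O:3]>>FC(F)[C@@H:7]1[CH2:6][CH:5]=[C:1](C(F)(F)F)[CH2:9][O:3]1`. The trifluoromethyl group sits on C1, which also carries the methylene end C9 and is bonded to C5. C5 is bonded to the other methylene end, C6. The difluoromethyl group sits on the carbonyl carbon C7, whose oxygen is O3. C6-C7 forms and C9-O3 forms, so a six-membered ring closes. C5-C1 rises to a double bond, while C6-C5, C1-C9 and C7-O3 each drop to a single bond.

As drawn, from left to right, this step is a hetero-Diels-Alder reaction of a diene with a heterodienophile.

Before any numbers, the forecaster's line of thought. The forecaster reasoned that the difluoromethyl group would make the aldehyde strongly electrophilic. It expected the trifluoromethyl group on the diene to slow the addition. The forecaster reasoned that a carbonyl would also be a poorer partner than an alkene. It judged that these effects would partly offset each other and still expected a barrier on the high side for this kind of pair. For the reaction energy, the forecaster reasoned that trading two pi bonds for two sigma bonds would release energy. It expected the strong carbonyl pi bond and the fluorinated groups to reduce that gain.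

Now the climb itself. Unless something else is named, barriers are counted from the separated molecules and given in electronic energy, in the gas phase, at ωB97M-V/def2-TZVP//B3LYP-D3(BJ)/def2-SVP. The calculation gives a barrier of 18.9 kcal/mol in electronic energy above the separated molecules at ωB97M-V/def2-TZVP//B3LYP-D3(BJ)/def2-SVP in the gas phase. The blind forecast of 26.0 kcal/mol for the barrier in electronic energy above the separated molecules at ωB97M-V/def2-TZVP//B3LYP-D3(BJ)/def2-SVP in the gas phase was 7.1 kcal/mol too high.

Next, the same saddle point in other kinds of energy. First up is a barrier of 20.9 kcal/mol in electronic energy with zero-point energy above the separated molecules at ωB97M-V/def2-TZVP//B3LYP-D3(BJ)/def2-SVP in the gas phase. Then comes a barrier of 19.9 kcal/mol in enthalpy above the separated molecules at ωB97M-V/def2-TZVP//B3LYP-D3(BJ)/def2-SVP in the gas phase. After that stands a barrier of 33.9 kcal/mol in free energy (harmonic, 1 atm) above the separated molecules at ωB97M-V/def2-TZVP//B3LYP-D3(BJ)/def2-SVP in the gas phase. The other standard state gives a barrier of 32.0 kcal/mol in free energy (harmonic, 1 M) above the separated molecules at ωB97M-V/def2-TZVP//B3LYP-D3(BJ)/def2-SVP in the gas phase.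

Note to self on low modes after Grimme: each vibration's entropy is placed between that of a harmonic oscillator and that of a free rotor, closer to the rotor the softer the vibration, while zero-point energy and enthalpy stay harmonic. That treatment brings a barrier of 34.8 kcal/mol in free energy (low modes after Grimme, 1 atm) above the separated molecules at ωB97M-V/def2-TZVP//B3LYP-D3(BJ)/def2-SVP in the gas phase. Its counterpart is a barrier of 32.9 kcal/mol in free energy (low modes after Grimme, 1 M) above the separated molecules at ωB97M-V/def2-TZVP//B3LYP-D3(BJ)/def2-SVP in the gas phase.

Now the methods. Level after level on the same structures (the saddle point and the minima on both sides, from B3LYP-D3(BJ)/def2-SVP), the barrier in electronic energy above the separated molecules in the gas phase reads 12.4 kcal/mol at B3LYP-D3(BJ)/def2-SVP, 18.3 kcal/mol at B3LYP/6-31G(d), 14.3 kcal/mol at M06-2X/6-31G(d) and 18.9 kcal/mol at ωB97M-V/def2-TZVP. Going from B3LYP-D3(BJ)/def2-SVP to B3LYP/6-31G(d)//B3LYP-D3(BJ)/def2-SVP, in electronic energy in the gas phase, raises the barrier, counted from the separated molecules, by 5.9 kcal/mol. Likewise, going from B3LYP-D3(BJ)/def2-SVP to M06-2X/6-31G(d)//B3LYP-D3(BJ)/def2-SVP, in electronic energy in the gas phase, raises the barrier, counted from the separated molecules, by 1.9 kcal/mol.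

Last, where the step leads. The path ends with a -32.7 kcal/mol reaction energy in electronic energy between the minima at the two ends of the path at ωB97M-V/def2-TZVP//B3LYP-D3(BJ)/def2-SVP in the gas phase. The geometry run has a -31.7 kcal/mol reaction energy in electronic energy between the minima at the two ends of the path at B3LYP-D3(BJ)/def2-SVP in the gas phase. The step also shows a -35.8 kcal/mol reaction energy in electronic energy between the separate, relaxed molecules of the two sides at ωB97M-V/def2-TZVP//B3LYP-D3(BJ)/def2-SVP in the gas phase. On this last quantity, the blind forecast of -14.0 kcal/mol for the reaction energy in electronic energy between the separate, relaxed molecules of the two sides at ωB97M-V/def2-TZVP//B3LYP-D3(BJ)/def2-SVP in the gas phase was 21.8 kcal/mol too high.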